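In the reactant `CN(C)C(=O)[C@@H:3]([CH3:8])[S@@:1](C)=[O:6]`, the reacting carbon C3 carries a hydrogen, the methyl carbon C8, the carbonyl carbon of a dimethylamide group and the sulfur S1, and S1 in turn carries a methyl group and the oxygen O6. The right-hand side of the drawing holds `CN(C)C(=O)[CH:3]=[CH2:8]` and `C[S:1][OH:6]`. As drawn, from left to right, this step is a sulfoxide syn elimination. The hydrogen H8 is one of the three on C8, and O6 is drawn with a double bond to S1. H8 passes from C8 to O6: H8-C8 breaks and H8-O6 forms. In the same step C3-S1 breaks, and C8-C3 rises to a double bond. One product is the dimethylamide of acrylic acid, with C8 as its methylene end and C3 as the alkene carbon that bears the carbonyl group. The other is methanesulfenic acid, in which S1 holds the methyl group and a single bond to O6, and O6 holds the former H8. The reactant is drawn with defined configuration at C3 and at S1; neither product has a stereocentre. Every barrier is taken from the reactant at its lowest located minimum; the geometries are those optimised in the gas phase, and a solvent model enters by single-point energies on them; the level is B3LYP-D3(BJ)/def2-SVP throughout, and the kind of energy is electronic. In a conductor-like polarizable continuum model of acetonitrile this step's barrier is 24.6 kcal/mol; in the SMD (solvation model based on density) continuum model of acetonitrile it is 24.0 kcal/mol, a shift of -0.6 kcal/mol with the change of model. Taking the 96 counted steps of the class together, the barrier shifts by a median of -0.8 kcal/mol, in eight of ten steps by -1.0 kcal/mol to -0.4 kcal/mol; this step, itself counted, lies within that span. If a further step of this class is in question, take 0.8 kcal/mol off the value in the conductor-like model of acetonitrile, and the result estimates that step's barrier in the SMD model of acetonitrile; the margin on that is 0.4 kcal/mol, the farthest that the span runs from its median; what the margin covers is the shift's spread among the counted steps, not a model's error. Carried out on this step, the rule gives 24.6 kcal/mol less 0.8 kcal/mol, that is 23.8 kcal/mol, beside 24.0 kcal/mol computed in the SMD model of acetonitrile, and that leaves 0.2 kcal/mol, inside the margin; without the 0.8 kcal/mol of the rule the gap is 0.6 kcal/mol. On the same geometries the more reliable ωB97M-V/def2-TZVP puts this step's gas-phase barrier 11.9 kcal/mol higher than B3LYP-D3(BJ)/def2-SVP does.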